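The ring of atoms in which the bonds change is assembled from two molecules, nitrous oxide and an aldehyde that carries a carbon-carbon double bond: `[N-:3]=[N+:9]=[O:5].C[C:7](C)=[CH:2]C=O>>C[C:7]1(C)[O:5][N:9]=[N:3][C@H:2]1C=O`. As drawn, from left to right, this step is a 1,3-dipolar cycloaddition of nitrous oxide to an alkene. Nitrous oxide brings three of the ring atoms, the chain N3, N9, O5, drawn with a formal negative charge on the terminal N3 and a formal positive charge on the central N9. The aldehyde brings the other two, C7 and C2, the two ends of its double bond. The product side holds one neutral molecule with a five-membered ring, and the formal charges on N3 and N9 are gone from the drawing. Two new bonds join the ends of the chain to the ends of the double bond. O5-C7 forms at the carbon that bears two methyl groups, and N3-C2 forms at the carbon that bears the formyl group and one hydrogen. O5-N9 drops to a single bond, and C7-C2 drops to a single bond. C2 is drawn as a stereocentre in the product, with one configuration given. The class is one in which two molecules become one; the level is B3LYP-D3(BJ)/def2-SVP in the gas phase, for geometries and harmonic frequencies too; both reaction energies are taken between the separate, relaxed molecules of the two sides, the reactant side's energy being taken off the product side's; free energies are for ideal gases at 298.15 K, each species at 1 atm. This step has an electronic reaction energy of -1.7 kcal/mol; in free energy it stands at 12.6 kcal/mol: a correction of +14.3 kcal/mol. Two molecules end as one, so free motion has turned into vibration: the entropy term alone comes to +13.0 kcal/mol; the remaining +1.3 kcal/mol of the correction comes from zero-point energy and thermal enthalpy. Whatever the class, over 22,021 computed steps in which two molecules become one, the largest with 28 non-hydrogen atoms, +18.1 kcal/mol is the median correction, and from +16.1 kcal/mol to +19.7 kcal/mol lie four in five; for a step whose class is not counted, that gives: electronic reaction energy plus 18.1 kcal/mol, margin 2.0 kcal/mol. The margin is too narrow for some kinds of joining, though, whose correction is only about 15 kcal/mol. The 152 steps counted for this class have their median correction at +14.3 kcal/mol, and four in five of the corrections lie between +13.6 kcal/mol and +15.3 kcal/mol; the step told here stands inside that range. Knowing the class sharpens the estimate: add 14.3 kcal/mol to the electronic reaction energy of a further step to reach the one in free energy, margin 1.0 kcal/mol, as far as that range reaches from the median; such a margin covers the correction alone and says nothing of how accurate either reaction energy is. On this step the coarser rule gives 16.4 kcal/mol against 12.6 kcal/mol computed: 3.8 kcal/mol apart, outside the coarser rule's margin of 2.0 kcal/mol. The class's rule on this step: -1.7 kcal/mol plus 14.3 kcal/mol gives 12.6 kcal/mol, which is the computed value to the tenth; on this step the class's rule is the closer of the two. On the same geometries the more reliable ωB97M-V/def2-TZVP gives this step an electronic reaction energy of -8.9 kcal/mol.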